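`CC(=O)/[CH:2]=[N+:3](/C)[O-:7].C/[CH:9]=[CH:5]/CC#N`

The ring in which the bonds change holds five atoms, C2, N3, O7, C9 and C5, in the reaction `CC(=O)/[CH:2]=[N+:3](/C)[O-:7].C/[CH:9]=[CH:5]/CC#N>>CC(=O)[C@H:2]1[N:3](C)[O:7][C@@H:9](C)[C@@H:5]1CC#N`. The step drawn here, read from left to right, is a 1,3-dipolar cycloaddition of a nitrone to an alkene. In the drawn product C2-C5 and O7-C9 are new bonds, while C2-N3 drops to a single bond and C5-C9 drops to a single bond, so a five-membered ring closes. The transition state of this path is exo, with the acetyl carbonyl group s-trans to the reacting C2-N3 double bond. How high is the barrier at this one saddle point? To which kind of energy does a given number belong, and from which zero is it counted?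

Here the level is ωB97M-V/def2-TZVP//B3LYP-D3(BJ)/def2-SVP in the gas phase, energies are told in electronic energy and a barrier is measured from the separated molecules, save where something else is named. For this saddle point the calculation gives a barrier of 13.4 kcal/mol at ωB97M-V/def2-TZVP//B3LYP-D3(BJ)/def2-SVP in the gas phase, in electronic energy, above the separated molecules. How does that number move from one kind of energy to the next? Zero-point energy is the first term to enter, and the step then has a barrier of 14.7 kcal/mol at ωB97M-V/def2-TZVP//B3LYP-D3(BJ)/def2-SVP in the gas phase, in electronic energy with zero-point energy, above the separated molecules. The ladder continues with a barrier of 14.1 kcal/mol at ωB97M-V/def2-TZVP//B3LYP-D3(BJ)/def2-SVP in the gas phase, in enthalpy, above the separated molecules. Free energy is the next rung, and here the step carries a barrier of 28.1 kcal/mol at ωB97M-V/def2-TZVP//B3LYP-D3(BJ)/def2-SVP in the gas phase, in free energy (harmonic, 1 atm), above the separated molecules.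

In the treatment of low modes after Grimme, the entropy of each vibration lies between that of a harmonic oscillator and that of a free rotor, the softer the vibration the closer to the rotor, while zero-point energy and enthalpy stay harmonic. This treatment leads to a barrier of 28.8 kcal/mol at ωB97M-V/def2-TZVP//B3LYP-D3(BJ)/def2-SVP in the gas phase, in free energy (low modes after Grimme, 1 atm), above the separated molecules. The standard state is the last rung of the ladder. With the new standard state the step has a barrier of 26.2 kcal/mol at ωB97M-V/def2-TZVP//B3LYP-D3(BJ)/def2-SVP in the gas phase, in free energy (harmonic, 1 M), above the separated molecules. Combined with the low-mode treatment, it comes out with a barrier of 26.9 kcal/mol at ωB97M-V/def2-TZVP//B3LYP-D3(BJ)/def2-SVP in the gas phase, in free energy (low modes after Grimme, 1 M), above the separated molecules.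

From where else can the count begin? The two partners also form a complex, and this minimum offers a second zero. Taken from there, the saddle point has a barrier of 23.7 kcal/mol at ωB97M-V/def2-TZVP//B3LYP-D3(BJ)/def2-SVP in the gas phase, in electronic energy, above the complex of the two partners. The same zero gives a barrier of 26.2 kcal/mol at ωB97M-V/def2-TZVP//B3LYP-D3(BJ)/def2-SVP in the gas phase, in free energy (harmonic, 1 M), above the complex of the two partners. How far apart do the two zeros lie? Counted from the complex of the two partners the barrier in electronic energy at B3LYP-D3(BJ)/def2-SVP in the gas phase is 12.8 kcal/mol higher than counted from the separated molecules. The depth of the complex is no sharp number here: in a double-zeta basis close partners borrow each other's basis functions, and that lowers both the complex and the transition state by a few kcal/mol against the separated molecules.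

Where does the step lead? The path ends with a reaction energy of -25.0 kcal/mol at ωB97M-V/def2-TZVP//B3LYP-D3(BJ)/def2-SVP in the gas phase, in electronic energy, between the minima at the two ends of the path. The same path has a reaction energy of -16.3 kcal/mol at B3LYP-D3(BJ)/def2-SVP in the gas phase, in electronic energy, between the minima at the two ends of the path.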